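In `c1ccc([C:1]2(c3ccccc3)[N:4]=[N:7][CH2:6][S:9]2)cc1>>c1ccc([C-:1](c2ccccc2)[S+:9]=[CH2:6])cc1.[N:4]#[N:7]` the bonds to be broken are C6-N7 and N4-C1, and no bond has to be made between atoms that are apart in the reactant. As drawn, from left to right, this step is a loss of dinitrogen from a 2,5-dihydro-1,3,4-thiadiazole to a reactive thiocarbonyl ylide, which goes on to a thiirane in the Barton-Kellogg olefination. The reactant `c1ccc([C:1]2(c3ccccc3)[N:4]=[N:7][CH2:6][S:9]2)cc1` is a neutral five-membered ring built from C1, N4, N7, C6 and S9. C1 is a saturated carbon that carries two phenyl groups and has N4 and S9 as its ring neighbours. C6 is a methylene carbon with two hydrogens, placed between N7 and S9. N4 and N7 are joined by the one double bond of the ring, an azo unit flanked by the two carbons, and S9 is a sulfur with two single bonds, linking C1 to C6. The ring therefore has two carbon-nitrogen bonds, one on each side of the azo unit, and two carbon-sulfur bonds, one on each side of the sulfur. Both nitrogen atoms end up free of carbon, and they depart as one molecule, `[N:4]#[N:7]`, in which N7-N4 is drawn as a triple bond. The remaining atoms form the open chain `[CH2:6]=[S+:9][C-:1](c1ccccc1)c1ccccc1`, with S9 at its centre and the five-membered ring gone. C6-S9 rises to a double bond, which makes C6 a methylene end. S9 now bears a formal positive charge, and C1, with its two phenyl groups, bears a formal negative charge. Electronic energies in the gas phase, barriers from the reactant at its lowest located minimum; both levels on geometries from B3LYP-D3(BJ)/def2-SVP. This step's barrier is 20.5 kcal/mol at B3LYP/def2-SVP and 19.6 kcal/mol at B3LYP-D3(BJ)/def2-SVP: it moves by -0.9 kcal/mol. In its class, 36 steps computed alike, the same change comes to -0.9 kcal/mol in the median and to between -2.2 kcal/mol and -0.3 kcal/mol in eight of ten: this step lies inside that span. The class moves by -0.9 kcal/mol in the median, by less than its allowance; on a single step the median may help or not; the B3LYP-D3(BJ)/def2-SVP barrier of a next step computed alike is estimated from its B3LYP/def2-SVP barrier by adding the class's median, and 1.3 kcal/mol is the allowance: it held in eight of ten or more of these steps. This step's own barriers, 20.5 kcal/mol at B3LYP/def2-SVP and 19.6 kcal/mol at B3LYP-D3(BJ)/def2-SVP, differ by 0.9 kcal/mol; the sum with the median is 19.6 kcal/mol, 0.0 kcal/mol the distance left: within the allowance. This step is one of the 36 steps counted.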